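Student: The boat and the chair make and break the same bonds: what is there to tell them apart?

Tutor: Which shape of the reacting ring comes with the lower barrier, and which distance at the transition state goes with it? To answer that, let us read the molecule atom by atom and leave the energies for later.

Here is the starting structure, `CC(=O)O/[CH:7]=[CH:5]/[CH2:4][O:1][C:6](C)=[CH2:2]`. O1 is joined to C4 and to C6. C6 carries a methyl group and a double bond to the methylene end C2. From C4 the chain runs on to C5, and a double bond joins C5 to C7, which carries the acetoxy group. Walk along that chain: O1, C4, C5, C7, and then back through C6 and C2. The two ends of this chain, C2 and C7, are the atoms that have to meet.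

The whole change is `CC(=O)O/[CH:7]=[CH:5]/[CH2:4][O:1][C:6](C)=[CH2:2]>>CC(=O)O[C@H:7]([CH2:2][C:6](C)=[O:1])[CH:5]=[CH2:4]`. C2-C7 forms and O1-C4 breaks. C6-O1 rises to a double bond, and so does C4-C5. C2-C6 drops to a single bond, and C5-C7 drops to a single bond. In the product, `[CH2:4]=[CH:5][C@@H:7]([CH2:2][C:6](C)=[O:1])OC(C)=O`, C6 is a ketone carbon, and C7 holds the acetoxy group, C2 and C5.

The bonds, then, offer no fork at all. The reacting atoms form a ring of six atoms in both paths, and the paths go by the names boat and chair, after the shape of that ring at the transition state. Three things stay open. What do the two saddle points look like? How high is each barrier? What goes along with the barrier?

Take the geometry now. The boat path comes to a saddle point with C2-C7 at 2.40 Å and O1-C4 at 1.98 Å at the boat transition state. The chair path comes to one with C2-C7 at 2.33 Å and O1-C4 at 1.94 Å at the chair transition state.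

To follow the progress of these bonds, we need one convention: bond orders are Wiberg bond orders in the IAO basis, at B3LYP-D3(BJ)/def2-SVP. Which of the two bonds has moved on further at each saddle point? In the calculation, at the boat transition state, C2-C7 is less advanced than O1-C4. The other shape gives its own answer: at the chair transition state, C2-C7 is less advanced than O1-C4. How evenly do the two bonds move? The synchronicity at the boat transition state, 0.66, is smaller than that at the chair transition state, 0.72. And what of their mean progress? The mean share of their change in bond order that the two forming and breaking bonds have made at the boat transition state, 45%, and that at the chair transition state, 43%, are about the same. Where does each saddle point lie along its path? The transition state is central in both paths.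

With the geometries laid out, the energies can come in. Unless something else is named, an energy here is an electronic energy at ωB97M-V/def2-TZVP on geometries from B3LYP-D3(BJ)/def2-SVP in the gas phase, and a barrier is counted from the reactant at its lowest located minimum. Both paths run from one reactant to one product, and that overall step comes next: the reaction energy in electronic energy between the separate, relaxed molecules of the two sides at ωB97M-V/def2-TZVP//B3LYP-D3(BJ)/def2-SVP in the gas phase on the boat path, -20.3 kcal/mol, and that on the chair path, -20.3 kcal/mol, are about the same.

How high is each barrier? Going from the boat path to the chair path lowers the barrier in electronic energy above the reactant at its lowest located minimum at ωB97M-V/def2-TZVP//B3LYP-D3(BJ)/def2-SVP in the gas phase by 3.0 kcal/mol, from 34.3 kcal/mol to 31.3 kcal/mol. As the verdict of this comparison, the chair path is favoured over the boat path, of the paths computed. A second pair of barriers comes from the geometry calculation itself: the barrier in electronic energy above the reactant at its lowest located minimum at B3LYP-D3(BJ)/def2-SVP in the gas phase on the chair path, 26.3 kcal/mol, is lower than that on the boat path, 28.7 kcal/mol.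

Does the C2-C7 distance at the transition state go along with the barrier here?

In this pair the lower barrier in electronic energy above the reactant at its lowest located minimum at ωB97M-V/def2-TZVP//B3LYP-D3(BJ)/def2-SVP in the gas phase goes with the shorter C2-C7 distance at the transition state.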